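`C[Si](C)(C)[N:4]=[N+:8]=[N-:1].COC[CH:3]=[CH2:5]>>COC[C@H:3]1[N:1]=[N:8][N:4]([Si](C)(C)C)[CH2:5]1`

`C[Si](C)(C)[N:4]=[N+:8]=[N-:1].N#C[CH:3]=[CH2:5]>>C[Si](C)(C)[N:4]1[N:8]=[N:1][C@@H:3](C#N)[CH2:5]1`

Each of the two reactions drawn here, read from left to right, is a 1,3-dipolar cycloaddition of an azide to an alkene.

The single change between the two structures is the group on C3: the methoxymethyl member carries a methoxymethyl group there, in allyl methyl ether, and the cyano member carries a cyano group, in acrylonitrile. C3 is the substituted carbon of the alkene and is double-bonded to C5, a methylene end. The changed group therefore stands directly on an atom that gains a bond. The methoxymethyl group is joined to C3 through its methylene carbon, the cyano group through its own carbon. The other molecule in both members is trimethylsilyl azide, a chain of three nitrogens: N4 carries the silicon, N8 is the central atom with a formal positive charge, and N1 is the terminal atom with a formal negative charge. Two bonds form, N4-C5 and N1-C3, and no bond breaks outright. C5-C3 drops to a single bond. N4-N8 drops to a single bond. Each product is a triazoline, a five-membered ring of N4, N8, N1, C3 and C5, with a double bond between N1 and N8 and no formal charges. The trimethylsilyl group stays on N4, and C3 is a ring carbon bonded to N1 and C5 that carries the methoxymethyl group in the one product and the cyano group in the other.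

At 1.0 kcal/mol or less a gap counts as too close to call; no structure is optimised anew in the solvent model: the geometries are the gas-phase ones; the barriers are told in electronic energy, all of them at B3LYP-D3(BJ)/def2-SVP; a barrier means, for both members, the height above the separated molecules. In the gas phase the barrier is 16.6 kcal/mol for the methoxymethyl member and 14.7 kcal/mol for the cyano member: the cyano member has the lower one, by 1.9 kcal/mol. In a conductor-like polarizable continuum model of acetonitrile, the methoxymethyl member has a barrier of 17.8 kcal/mol and the cyano member one of 14.3 kcal/mol: the two lie 3.5 kcal/mol apart, and the cyano member has the lower barrier. Going from the gas phase to the conductor-like model of acetonitrile, the barrier of the methoxymethyl member moves by +1.2 kcal/mol, that of the cyano member by -0.4 kcal/mol; the gap, the cyano member's barrier less the methoxymethyl member's, goes from -1.9 kcal/mol to -3.5 kcal/mol: a move of 1.6 kcal/mol. With 490 pairs of 505 reactions of this class counted, a barrier's move has a median size of 1.4 kcal/mol, a gap's move one of 0.5 kcal/mol, and eight of ten gaps move by no more than 1.1 kcal/mol; among the 278 pairs with a called gap in the gas phase the order is the same in the conductor-like model of acetonitrile for 228, the other way round for none and too close to call for 50; this pair is among those counted. Turning to a further pair of the class, the gap in the gas phase stands for the gap in the conductor-like model of acetonitrile, give or take 1.1 kcal/mol in eight cases of ten; the barriers themselves move at least twice as far: 1.4 kcal/mol in the median against 0.5 kcal/mol; what is counted is how the change of medium carries through a pair, not the error of the continuum model. This pair's gap moves by 1.6 kcal/mol, beyond the 1.1 kcal/mol that eight of ten keep; and the order stands: the lower barrier is the cyano member's in the gas phase and in the conductor-like model of acetonitrile.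

How often such an estimate holds was counted on some computed cases of the class; for further cases it may hold less often.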